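`CC(C)[C@H:4](C(F)F)[C:2](=O)[CH:9]=[N+:5]=[N-:6]`

Which of the bonds C4-C9, C4-C2 and C9-N5 are made and which are broken in `CC(C)[C@H:4](C(F)F)[C:2](=O)[CH:9]=[N+:5]=[N-:6]>>CC(C)[C@H:4](C(F)F)[CH:9]=[C:2]=O.[N:5]#[N:6]`? The step drawn here, read from left to right, is a Wolff rearrangement. C4-C9 is the one new bond, and C4-C2 and C9-N5 are the two that break. The reactant, `CC(C)[C@@H:4]([C:2](=O)[CH:9]=[N+:5]=[N-:6])C(F)F`, is a diazo ketone: C2 is a carbonyl carbon with bonds to its oxygen, to C4 and to C9. C9 carries one hydrogen and the diazo unit, in which N5 bears the formal positive charge and the terminal N6 the formal negative charge. C4 is a stereocentre and carries one hydrogen, an isopropyl group and a difluoromethyl group. In the step, C4 passes from C2 to C9. C2-C9 rises to a double bond, and C2 is left bonded to C9 and to its oxygen alone, which makes the product `CC(C)[C@@H](C=C=O)C(F)F` a ketene. N5-N6 is drawn double in the reactant and triple in the departing nitrogen molecule, `N#N`, whose atoms carry no formal charge. Barriers are told in electronic energy, at B3LYP-D3(BJ)/def2-SVP; the structures are the gas-phase ones throughout, and a solvent model is laid on them in single-point calculations; the zero of every barrier is the reactant at its lowest located minimum. From a conductor-like polarizable continuum model of acetonitrile to the SMD (solvation model based on density) continuum model of acetonitrile this step's barrier goes from 43.9 kcal/mol to 44.5 kcal/mol; the shift with the change of model is +0.6 kcal/mol. Looking at all 110 counted steps of this class, this change of model moves the barrier by +0.6 kcal/mol in the median; +0.3 kcal/mol to +0.8 kcal/mol covers eight of ten steps; this step belongs to those counted and lies within that span. Should a further step of the class come up, the estimate of the barrier in the SMD model of acetonitrile is the value in the conductor-like model of acetonitrile plus 0.6 kcal/mol, in most cases within 0.3 kcal/mol, the farthest that the span runs from its median; the margin speaks of the shift alone and leaves open whether either model is right. For the step at hand, 43.9 kcal/mol plus 0.6 kcal/mol gives 44.5 kcal/mol, the very value computed in the SMD model of acetonitrile, to the tenth; with nothing added the gap would be 0.6 kcal/mol.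

How often such an estimate holds was counted on some computed cases of the class; for further cases it may hold less often.

On the same geometries the more reliable ωB97M-V/def2-TZVP puts this step's gas-phase barrier 10.0 kcal/mol lower than B3LYP-D3(BJ)/def2-SVP does.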